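Let us start in the forecaster's chair. What could the forecaster see? It had the two structures and the list of bonds that change. What could it not see? Any energy, any distance, any number from the calculation. So you begin where it began, with the drawing and its named atoms: `COC[NH2+:8][BH3-:4].C1CC1[N:7]=[CH2:6]>>COC[NH:8][BH2:4].C1CC1[NH:7][CH3:6]`.

As drawn, from left to right, this step is a transfer of two hydrogens from an amine borane to an imine.

Partner A is `[BH3-:4][NH2+:8]COC`, which bears H4, B4, N8 and H8, and partner B is `[CH2:6]=[N:7]C1CC1`, which bears C6 and N7.

Read the drawing with me. In partner A, N8 carries the methoxymethyl group and H8, and it is bonded to B4, which carries H4. In partner B, N7 carries the cyclopropyl group and is double-bonded to C6, a methylene end. Which bonds must go? H8-N8 breaks and B4-H4 breaks. Which bonds are new? H8-N7 forms and H4-C6 forms. So H8 travels from one nitrogen to the other, H4 travels from boron to carbon, and C6-N7 drops to a single bond. That is everything the drawing offers, and from here on you need a forecaster's judgement.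

How would the two transfers share the work? The forecaster reasoned that the boron-hydrogen bond was the weaker one and that the imine carbon was the electrophilic end. It concluded that hydride delivery to C6 should lead and that the proton should follow once negative charge gathered on N7.

And how high should the barrier be? The forecaster looked to the methoxymethyl group on N8. It argued that this group would make the ammonium proton more acidic and would also make the boron hydrides slightly less hydridic. The forecaster concluded that the two effects would roughly cancel, and it reasoned that the barrier would be an ordinary one for such a transfer.

What about the shape of the saddle point? The forecaster expected the forming H4-C6 bond to show a hydride transfer well advanced. It also expected the breaking H8-N8 bond to be stretched only modestly, since the proton should move late. The forecaster concluded that one transfer well along and the other just beginning would place the transition state centrally.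

Now let us turn to the calculation. Here the level is ωB97M-V/def2-TZVP//B3LYP-D3(BJ)/def2-SVP in the gas phase, energies are told in free energy (harmonic, 1 atm) and a barrier is measured from the complex of the two partners, save where something else is named. The path has a single stage. The step as a whole comes with a reaction energy of -21.5 kcal/mol in free energy (harmonic, 1 atm) between the minima at the two ends of the path at ωB97M-V/def2-TZVP//B3LYP-D3(BJ)/def2-SVP in the gas phase.

How high is the climb? On the geometries optimised at B3LYP-D3(BJ)/def2-SVP, the saddle point's and those of the minima on both sides, the barrier in free energy (harmonic, 1 atm) above the complex of the two partners in the gas phase comes to 17.6 kcal/mol at B3LYP-D3(BJ)/def2-SVP, 20.0 kcal/mol at B3LYP-D3(BJ)/6-31G(d), 14.5 kcal/mol at PBE0-D3(BJ)/def2-SVP, 21.6 kcal/mol at ωB97X-D/def2-TZVP and 22.9 kcal/mol at ωB97M-V/def2-TZVP. The blind forecast of 22.0 kcal/mol for the barrier in free energy (harmonic, 1 atm) above the complex of the two partners at ωB97M-V/def2-TZVP//B3LYP-D3(BJ)/def2-SVP in the gas phase proved 0.9 kcal/mol too low, which counts as a hit.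

What do the two partners pay at the saddle point? The electronic distortion energy of partner B at B3LYP-D3(BJ)/def2-SVP in the gas phase, 11.5 kcal/mol, is smaller than that of partner A, 30.9 kcal/mol. Against that cost stands an electronic interaction energy of -35.0 kcal/mol between the two distorted partners at the transition state at B3LYP-D3(BJ)/def2-SVP in the gas phase. And the frontier orbitals of the two partners? The gap from the HOMO of partner A to the LUMO of partner B at B3LYP-D3(BJ)/def2-SVP, 7.0 eV, and the gap from the HOMO of partner B to the LUMO of partner A at B3LYP-D3(BJ)/def2-SVP, 7.0 eV, are about the same.

Now for the geometry, one bond at a time. Take the bond that reaches C6, where the optimised structures have H4-C6 measuring 1.11 Å at the product end of the path and H4-C6 measuring 1.50 Å at the transition state. The forecast of 1.45 Å for H4-C6 proved 0.05 Å too short, which counts as a hit.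

Next comes the bond that H8 leaves. Here the calculation has H8-N8 measuring 1.04 Å at the reactant end of the path and H8-N8 measuring 1.27 Å at the transition state. The forecast of 1.15 Å for H8-N8 proved 0.12 Å too short.

What of the other two bonds that change? At the saddle point you meet H8-N7 measuring 1.33 Å and B4-H4 measuring 1.36 Å.

Lengths alone leave one question open, so we need a second measure, and a word on terms: by bond order is meant the Wiberg bond order in the IAO basis, by charge the IAO charge, at B3LYP-D3(BJ)/def2-SVP. On the forming side stand H8-N7 with a bond order of 0.42 at the transition state and H4-C6 with a bond order of 0.36. On the breaking side stand H8-N8 with a bond order of 0.48 and B4-H4 with a bond order of 0.58. The heavy-atom framework shows C6-N7 with a bond order of 1.46 and B4-N8 with a bond order of 0.92.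

So how far along is each bond? H8-N7, H4-C6, H8-N8 and B4-H4 are about equally far along at the transition state, and the calculation reports a synchronicity of 0.98 at the transition state. The forecaster's guess that the hydride would lead and the proton follow does not hold. On average the four forming and breaking bonds stand at 40% of their change in bond order at the transition state. The blind forecast that the transition state would be central does not hold: the saddle point is early.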